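Let us put the two reactants side by side on the board: `C[c:7]1[cH:6][nH][cH:8][c:9]1N` for the hydrogen member and `C[c:6]1[nH][cH:8][c:9](N)[c:7]1C` for the methyl member. Both are five-membered rings with one ring nitrogen, and both carry a methyl group on C7 and an amino group on C9. The labelled reaction of the hydrogen member is `C[c:7]1[c:9](N)[cH:8][nH][cH:6]1>>C[C:7]1=[C:9](N)[CH:8]2N[CH:6]12`. C6 and C8 are the two ring carbons that flank the nitrogen, and C8-C6 forms across the ring. That gives a three-membered ring fused to a four-membered one in `C[C:7]1=[C:9](N)[CH:8]2N[CH:6]12` and `C[C:7]1=[C:9](N)[CH:8]2N[C:6]12C`. The one change sits on C6 itself, an atom that takes on a bond: hydrogen there in one member, a methyl group in the other.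

What would we say from the structures alone? The forecaster reasoned that C6 and C8 would take on radical or charged character on the way to the saddle point. It reasoned that a methyl group on C6 would stabilise that character. The forecaster argued further that the two neighbouring methyl groups would press on each other in the flat reactant, and that this contact would be relieved as C6 bends out of the plane. It expected the methyl member to have the lower barrier, by a small margin.

Before any energy goes on the board, our convention: unless something else is named, an energy here is an electronic energy at ωB97M-V/def2-TZVP on geometries from B3LYP-D3(BJ)/def2-SVP in the gas phase, and a barrier is counted from the minimum at the reactant end of the path. On which member comes in beneath the other, the blind forecast that the methyl member would have the lower barrier holds: the barrier in electronic energy above the minimum at the reactant end of the path at ωB97M-V/def2-TZVP//B3LYP-D3(BJ)/def2-SVP in the gas phase for the methyl member, 93.9 kcal/mol, is lower than that for the hydrogen member, 98.0 kcal/mol. For the size of the gap, the blind forecast of 2.0 kcal/mol for the gap by which the methyl member would lie below the other, both barriers taken in electronic energy above the minimum at the reactant end of the path at ωB97M-V/def2-TZVP//B3LYP-D3(BJ)/def2-SVP in the gas phase, came out 2.1 kcal/mol too small. Put as a difference between the members, the barrier in electronic energy above the minimum at the reactant end of the path at ωB97M-V/def2-TZVP//B3LYP-D3(BJ)/def2-SVP in the gas phase of the methyl member lies 4.1 kcal/mol below that of the hydrogen member.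

Now we look at each saddle point. The methyl group stands on C6. The bond to ask about is the one that C6 makes with C8. For its length, C8-C6 at the transition state of the hydrogen member, 2.01 Å, and C6-C8 at the transition state of the methyl member, 2.01 Å, are about the same. How far has it come in bond order? A word on the measure: bond orders are Wiberg bond orders in the IAO basis, at B3LYP-D3(BJ)/def2-SVP. In the calculation, the share of its change in bond order that C8-C6 has made at the transition state of the hydrogen member, 45%, and the share of its change in bond order that C6-C8 has made at the transition state of the methyl member, 43%, are about the same. As to position along the path, the transition state is central in both members.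

Where does the step end? At the product side, the reaction energy in electronic energy between the minima at the two ends of the path at ωB97M-V/def2-TZVP//B3LYP-D3(BJ)/def2-SVP in the gas phase for the hydrogen member, 64.5 kcal/mol, is higher than that for the methyl member, 63.3 kcal/mol.

Finally we check the geometry's own level, where the hydrogen member shows a barrier for the hydrogen member of 99.9 kcal/mol in electronic energy above the minimum at the reactant end of the path at B3LYP-D3(BJ)/def2-SVP in the gas phase. The methyl member has a barrier for the methyl member of 96.6 kcal/mol in electronic energy above the minimum at the reactant end of the path at B3LYP-D3(BJ)/def2-SVP in the gas phase.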